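`COc1cccc([C:3]#[N+:7][CH-:2][C:9](OC)=[O:1])c1`

Is C3-O1 the bond to be made, and what has to be broken, in `COc1cccc([C:3]#[N+:7][CH-:2][C:9](OC)=[O:1])c1>>COc1cccc(-[c:3]2[o:1][c:9](OC)[cH:2][n:7]2)c1`?

As drawn, from left to right, this step is a ring closure of a C-acyl nitrile ylide to an oxazole.

What is the molecule on the left? It is the ylide, a chain that carries two formal charges. C3 is triply bonded to N7, and N7 bears the formal plus charge. N7 is also bonded to C2, a carbon with one hydrogen and the formal minus charge. C2 is bonded to C9, the carbonyl carbon of a methyl ester, and C9 has a double bond to O1.

What is the molecule on the right? It is a neutral five-membered ring with one oxygen and one nitrogen. O1 is bonded to C3 and C9, and N7 is bonded to C3 and C2. C2 keeps its hydrogen as the one hydrogen on the ring, and the ester's methoxy group now stands on C9 as a ring substituent.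

Which bonds are new, and which are gone? C3-O1 forms and closes the ring. No bond breaks. C9-O1 drops to a single bond, and C2-C9 rises to a double bond. C3-N7 is drawn triple on the left and as a ring bond on the right.

What sits at the two ends of the new bond? C3 carries a phenyl ring with a methoxy group in the meta position. O1 has C9 as its other partner.

One set of geometries, optimised at B3LYP-D3(BJ)/def2-SVP, serves both levels; the comparison is of electronic energies in the gas phase; each reaction energy is taken between the reactant and the product, each at its lowest located minimum.

This step's reaction energy reads -22.6 kcal/mol at B3LYP-D3(BJ)/def2-SVP and -19.9 kcal/mol at B3LYP-D3(BJ)/def2-TZVP: a shift of +2.7 kcal/mol.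

Over 54 counted steps of this class, the shift has its median at +2.3 kcal/mol; +1.6 kcal/mol to +3.0 kcal/mol holds eight of ten; among those counted, this step lies inside that span.

With a further step of this class in hand, the reaction energy at B3LYP-D3(BJ)/def2-TZVP is estimated as the one at B3LYP-D3(BJ)/def2-SVP plus 2.3 kcal/mol, usually to within 0.7 kcal/mol (how far that span reaches from its median); such a margin covers the move from one level to the other and says nothing of the error left at the second.

This step by the rule: -22.6 kcal/mol plus 2.3 kcal/mol comes to -20.3 kcal/mol; the calculation at B3LYP-D3(BJ)/def2-TZVP has -19.9 kcal/mol, 0.4 kcal/mol away, inside the margin; taken over unchanged, the value at B3LYP-D3(BJ)/def2-SVP would lie 2.7 kcal/mol from the one at B3LYP-D3(BJ)/def2-TZVP.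

How often such an estimate holds was counted on some computed cases of the class; for further cases it may hold less often.

With the geometries unchanged, a better level, ωB97M-V/def2-TZVP, gives this step a reaction energy of -29.4 kcal/mol.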